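What happens at the reacting atoms of this step, and what becomes of its barrier?

Start with the drawing: `[BH3-:6][NH3+:1].C[C:4](C)=[N:2]c1c(F)c(F)c(F)c(F)c1F>>[BH2:6][NH2:1].C[CH:4](C)[NH:2]c1c(F)c(F)c(F)c(F)c1F`. The step drawn here, read from left to right, is a transfer of two hydrogens from an amine borane to an imine.

The amine borane is `[BH3-:6][NH3+:1]`, a boron, B6, bonded to a nitrogen, N1. B6 carries three hydrogens, H6 among them, and a formal negative charge. N1 carries three hydrogens, H1 among them, and a formal positive charge.

The imine is `C[C:4](C)=[N:2]c1c(F)c(F)c(F)c(F)c1F`. Its carbon, C4, bears two methyl groups and no hydrogen, and it is double-bonded to N2. N2 bears no hydrogen either; its substituent is a benzene ring with a fluorine atom on each of the five ring carbons that do not carry N2.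

Now follow the two hydrogens, each on its own route. H6 passes from boron to carbon: B6-H6 breaks and H6-C4 forms. H1 passes from nitrogen to nitrogen: H1-N1 breaks and H1-N2 forms. C4-N2 drops to a single bond.

On the product side stand two neutral molecules. One is `[BH2:6][NH2:1]`, in which B6 and N1 each carry two hydrogens and no formal charge. The other is `C[CH:4](C)[NH:2]c1c(F)c(F)c(F)c(F)c1F`, in which C4 bears the former H6, the two methyl groups and N2, while N2 bears the former H1, C4 and the fluorinated ring.

As its zero a barrier has the separated molecules; the level is B3LYP-D3(BJ)/def2-SVP throughout, and the kind of energy is electronic; no structure was relaxed in a solvent model: each such model acts on the gas-phase geometries as they are. This step's barrier stands at 2.4 kcal/mol in the gas phase and at 13.5 kcal/mol in a conductor-like polarizable continuum model of acetonitrile; that makes a shift of +11.1 kcal/mol. In the class as counted, 117 steps, the barrier shifts by a median of +9.4 kcal/mol, in eight of ten steps by +6.9 kcal/mol to +11.1 kcal/mol; this step belongs to those counted and lies at the upper edge of that span. When a further step of the class is taken up, add 9.4 kcal/mol to its barrier in the gas phase to estimate the one in the conductor-like model of acetonitrile; the margin that goes with the estimate is 2.5 kcal/mol, the span's greatest distance from the median; what the margin covers is the shift's spread among the counted steps, not a model's error. Taking this step as the case, 2.4 kcal/mol plus 9.4 kcal/mol is 11.8 kcal/mol, while the conductor-like model of acetonitrile gives 13.5 kcal/mol, and that leaves 1.7 kcal/mol, inside the margin; without the 9.4 kcal/mol of the rule the gap is 11.1 kcal/mol. B3LYP-D3(BJ)/def2-SVP puts this step's gas-phase barrier too low: on the same geometries ωB97M-V/def2-TZVP gives 11.2 kcal/mol.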